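Which groups sit on and next to the reacting atoms can be read off the reaction as drawn: `COC(=O)O[C@@H]1C[C@H:5]2[CH:2]=[CH:8][C@:4]1(C(=O)OC)[C:1](=O)[O:7]2>>COC(=O)O[C@@H]1C[CH:5]=[CH:2][CH:8]=[C:4]1C(=O)OC.O=[C:1]=[O:7]`. The step drawn here, read from left to right, is a retro-Diels-Alder loss of carbon dioxide from the bicyclic adduct of a 2-pyrone and an alkene. The reactant, `COC(=O)O[C@@H]1C[C@H:5]2[CH:2]=[CH:8][C@:4]1(C(=O)OC)[C:1](=O)[O:7]2`, is a bicycle built on a carbocycle of six ring atoms, and a bridge of one carbonyl carbon and one ring oxygen spans that carbocycle. Going round the carbocycle, the atoms are C4, C8, C2, C5, a methylene carbon and a carbon with one hydrogen, which closes back to C4. C4 carries no hydrogen. Its four neighbours are C1, C8, the carbonyl carbon of a methyl ester group, and the ring carbon that holds a methyl carbonate group through oxygen. An ester group therefore sits directly on C4, and a carbonate group sits on the next ring atom. C5 carries one hydrogen, and its other neighbours are O7, C2 and the ring methylene carbon, which bears only hydrogens. C2 and C8 carry one hydrogen each and share the drawn double bond. C1 bears a carbonyl oxygen and is joined to O7, and these atoms make up the bridge.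

Two bonds break in this step, C4-C1 and C5-O7, and no new bond between separate atoms is drawn. Their loss releases the bridge as carbon dioxide, `O=[C:1]=[O:7]`, in which O7-C1 gains double-bond character. In the carbocycle, C4-C8 rises to a double bond, C2-C5 rises to a double bond, and C8-C2 drops to a single bond. The other product, `COC(=O)O[C@@H]1C[CH:5]=[CH:2][CH:8]=[C:4]1C(=O)OC`, is a six-membered ring with the double bonds C4-C8 and C2-C5, linked through C8-C2. The methyl ester group stays on C4, which is now a carbon of a double bond. The methyl carbonate group stays on its ring carbon, and that carbon and the methylene carbon link C4 and C5 in the product as they do in the reactant. No bond within the ester or carbonate group is drawn as changing. C4 and C5 are stereocentres in the reactant and carry no stereo mark in the product, while the ring carbon that holds the carbonate group keeps its mark.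

Counted from the minimum at the reactant end of the path, the energies are electronic, at B3LYP-D3(BJ)/def2-SVP in the gas phase; how far a bond has come is measured by the share made of its change in Wiberg bond order from end to end of the path. This step's barrier is 28.6 kcal/mol and its reaction energy -12.7 kcal/mol. The saddle point in numbers: C4-C1 1.85 Å (bond order 0.53) and C5-O7 2.11 Å (bond order 0.30). There the two breaking bonds have come 54% of their way on the mean; in its class, 246 steps computed alike, the median is 54% and eight of ten lie between 53% and 55%: this step lies at that median. Of these steps the half with a reaction energy of -9.5 kcal/mol or under has its saddle points at a median of 54%, the other half at 54%: within a point of each other: in this class the two halves do not part; this step is of the more downhill half. Three classes, computed alike and ordered by their median reaction energies, each with that median and, behind it, the median of how far the bonds have come at its saddle points: a transfer of two hydrogens from a dihydroarene to an alkene, drawn as one step, 33 steps: -39.0 kcal/mol, 40%; this step's class, 246 steps: -9.5 kcal/mol, 54%; a loss of carbon dioxide from a 1,3,4-oxathiazol-2-one to a nitrile sulfide, 237 steps: +8.3 kcal/mol, 62%. Of every 100 steps of this step's class 0 have the bond in C4-C1's place further along at the saddle point, 100 the one in C5-O7's place, and in 0 the two are level or no call can be made; in this step C5-O7 is the further along. Eight of ten or more of the steps of this step's class keep within one point of its median; allow for as much on a next step of the class.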